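`CC[C:5]#[N+:8][CH-:9][C:6]1=[C:4]([CH3:1])CCCC1>>CC/[CH:5]=[N:8]/[CH:9]=[C:6]1/CCCC[C:4]1=[CH2:1]`

`N#CC[C:5]#[N+:8][CH-:9][C:6]1=[C:4]([CH3:1])CCCC1>>N#CC/[CH:5]=[N:8]/[CH:9]=[C:6]1/CCCC[C:4]1=[CH2:1]`

The pair shown is made of two reactions of a single class: each time, from left to right as drawn, a [1,6] shift of hydrogen from a methyl group, cis to the dipole on the far carbon of the vinyl group, to the nitrile carbon of a C-vinyl nitrile ylide, giving a 2-azatriene.

One change separates the two structures: the group on C5 is an ethyl group in the ethyl member and a cyanomethyl group in the cyanomethyl member. Left-hand side, both members: a nitrile ylide with the formal plus charge on N8 and the formal minus charge on C9. C9 is joined to C6 of a six-membered ring, C6 is doubly bonded to the ring carbon C4, and C4 carries the methyl carbon C1, which holds H1. Right-hand side, both members: an azatriene with no formal charges. Bond changes, for both members: the new bond is H1-C5, and H1-C1 is lost. C1-C4 rises to a double bond, C6-C9 rises to a double bond, and C4-C6 drops to a single bond. The carbon-nitrogen triple bond of the left-hand side is a carbon-nitrogen double bond on the right-hand side. Where the group sits: directly on C5 on both sides, and C5 is an atom whose bonds change, bearing the former H1 on the right. A methylene carbon of the group is attached to C5 in each member. Beyond that methylene, the ethyl member has a methyl end, and the cyanomethyl member has its cyano group, one atom further off.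

The level B3LYP-D3(BJ)/def2-SVP and electronic energy are common to the four reaction energies; a reaction energy is, for both members, the difference between the reactant and the product, each at its lowest located minimum, left-hand side subtracted from right-hand side; the structures of reactants and products were optimised once, in the gas phase, and both media use them; lower means further towards the negative; at 1.0 kcal/mol or less apart, two reaction energies are too close to call.

In the gas phase the ethyl member shows a reaction energy of -20.6 kcal/mol, the cyanomethyl member one of -18.2 kcal/mol; the two differ by 2.4 kcal/mol, with the ethyl member the lower.

The ethyl member's reaction energy in a conductor-like polarizable continuum model of acetonitrile amounts to -21.1 kcal/mol, the cyanomethyl member's to -18.2 kcal/mol: a difference of 2.9 kcal/mol, and the ethyl member lies lower.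

On paper, the cyanomethyl member's reaction forwards and the ethyl member's backwards add up to an exchange, whose energy is the cyanomethyl member's reaction energy less the ethyl member's.

The shifts from the gas phase to the conductor-like model of acetonitrile are -0.5 kcal/mol (the ethyl member) and 0.0 kcal/mol (the cyanomethyl member); the difference between the two changes by 0.5 kcal/mol, from +2.4 kcal/mol to +2.9 kcal/mol.

From 113 reactions of this class 123 pairs were formed and counted: 0.3 kcal/mol is the median size of a difference's change, 0.3 kcal/mol that of a reaction energy's shift; in eight pairs out of ten the change is 0.7 kcal/mol or less; ranking is possible in the gas phase for 88 pairs: in the conductor-like model of acetonitrile the ranking comes out the same in 78, opposite in none, too close to call in 10; this pair was itself counted for the class.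

On a further pair from this class, the difference in the gas phase serves as the estimate in the conductor-like model of acetonitrile, to within 0.7 kcal/mol eight times out of ten; the ranking is kept in 78 of 88 ranked pairs; here the difference is no steadier than a single reaction energy, whose median shift is 0.3 kcal/mol against 0.3 kcal/mol; what is measured is the change of medium, not the error of the continuum model.

Carried over unchanged, this pair's difference would be off by 0.5 kcal/mol, within the 0.7 kcal/mol allowed; the ranking is the same both times: the ethyl member lies lower in the gas phase and in the conductor-like model of acetonitrile.

How often such an estimate holds was counted on some computed cases of the class; for further cases it may hold less often.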